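Exam question: for the step `CCC[NH2+:10][C@@](OC)(c1cccnc1C(=O)Nc1nnc(S)s1)[O-:7].c1cc[nH:6][c:8](=[O:3])c1>>CCC[NH:10][C@@](OC)(c1cccnc1C(=O)Nc1nnc(S)s1)[OH:7].c1cc[n:6][c:8]([OH:3])c1`, how high does the barrier lie, and what lengths do N10-H10 and H10-O3 have at the transition state?

On seeing the structures, the forecaster thought that an alkoxide next to an ammonium centre should be very high in energy in the gas phase. The forecaster reasoned that neutralising both charges should release a large amount of energy. It expected that release to remain even after paying for what it mistook for the less favourable tautomer of the pyridone; for the free molecule in the gas phase, the hydroxy form is in fact slightly more stable. It concluded that so downhill a step should have an early transition state. It expected the barrier to be little more than the shallow well around the charged adduct.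

For the two bonds around H10, the forecaster argued that O7 should be the strongest base present and should pull H6 off N6. The forecaster pictured O3 growing more basic as H6 left. It reasoned that O3 should then pull H10 off N10. The forecaster expected H10 to be only partly transferred at the saddle point, closer to N10 than to O3. It guessed that N10-H10 should be stretched beyond its normal length. It expected H10-O3 to be shorter than a normal weak contact between such atoms.

Now the structures as drawn. In the substrate, O7 carries the negative charge and N10 the positive charge, and both are bonded to one tetrahedral carbon that also bears the methoxy group and the pyridine ring. In the pyridone, H6 is bonded to N6 and O3 is double-bonded to C8. Two bonds form, O7-H6 and H10-O3, and two break, N10-H10 and N6-H6.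

The drawing shows a proton relay via 2-pyridone that turns a zwitterionic tetrahedral adduct into the neutral one.

The origin of both energies and geometries is a neural network potential, OrbMol v2. Energies are gas-phase electronic energy, counted from the path's first minimum; at the reactant end the molecules form a single complex.

For this step the calculation yields a 4.2 kcal/mol barrier. The blind guess of 3.0 kcal/mol for the barrier ended up 1.2 kcal/mol too low. The energy balance of the step comes to a -3.1 kcal/mol reaction energy, from the first minimum to the last, where the products lie together as one complex. The start is one located arrangement of the partners, in one conformer, which need not be the lowest.

Next, the geometry. The bond orders are of Wiberg's kind, computed with GFN2-xTB.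

Take H6, the atom that N6 gives up and O7 receives. The calculation gives N6-H6 of length 1.05 Å at the start of the path and N6-H6 at 1.35 Å at the saddle. On the oxygen side the optimised structures show O7-H6 measuring 1.15 Å at the transition state and O7-H6 at 0.99 Å in the path's last minimum. The bond orders of this pair are a bond order of 0.36 for N6-H6 in the transition state and a bond order of 0.51 for O7-H6.

In the pyridone, O3-C8 turns into a single bond as drawn. The saddle point shows a bond order of 1.38 for O3-C8.

Now H10, the atom that the question asks about. The bond that it leaves has a bond order of 0.68 for N10-H10. Its geometry begins with N10-H10 measuring 1.05 Å at the start of the path, and the saddle point has N10-H10 measuring 1.11 Å at the transition state. The forecast of 1.13 Å for N10-H10 proved 0.02 Å too long.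

The bond that H10 forms appears in the product with H10-O3 at 1.00 Å at the product end of the path, and its order is a bond order of 0.20 for H10-O3 in the transition state. The computed saddle point has an H10-O3 separation of 1.47 Å at the transition state. The guess of 1.42 Å for H10-O3 ended up 0.05 Å too short. The potential was trained to match ωB97M-V/def2-TZVPD. To agree with DFT on steps of this kind, the energy of the saddle point was lowered by three tenths of a kcal/mol. Zero-point energy is missing from the electronic energies, while a hydrogen moves in this step. A hydrogen bond that is not drawn joins a hydrogen on nitrogen of the substrate to a carbonyl oxygen of the substrate at all three points.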